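Start with what the forecaster had in front of it: the structures and the list of bonds that change, and no number from any calculation. You get the same drawing, with the substrate as the first reactant and the fluorobenzyl bromide as the second: `C(n1nc(cc1C#N)-c1n[c:6](c(cn1)F)[O-:2])c1c(cccc1)F.c1([CH2:4][Br:1])ccc(cc1)F>>Fc1ccc([CH2:4][O:2][c:6]2nc(-c3nn(Cc4ccccc4F)c(c3)C#N)ncc2F)cc1.[Br-:1]`

On the left, O2 is bonded to C6 and carries the negative charge, and C4 is the methylene carbon that bears Br1. On the right, O2-C4 forms, C4-Br1 breaks, and bromide stands alone as an anion. The change drawn is a halide displacement at carbon by an aryloxide.

What would you reason from that drawing? The forecaster pictured O2 attacking C4 while bromide leaves. The forecaster thought O2 a poor nucleophile for an oxygen anion. It reasoned that the charge would spread onto the ring nitrogens and, mistakenly, onto C6, whose fluorine-bearing neighbour is the carbon that really shares the charge. It expected the ring fluorine and the pyrazole with its cyano group to drain that charge further. That drain should make the barrier higher than for a simpler oxygen anion. On the other side, the forecaster judged the benzylic carbon a good electrophile. It expected the attached ring to stabilise the transition state through conjugation. Bromide should be an excellent leaving group. The forecaster judged these pulls against each other to reach its figure for the barrier. For the transition state it expected C4-Br1 to be stretched past its length in the reactant. It expected O2-C4 to be long compared with its value in the product.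

Now, how large is the barrier? A neural network potential named OrbMol v2 provided geometries and energies. Counting starts at the complex of the two partners, in gas-phase electronic energy, except where stated. For this step the calculation shows a barrier of 14.5 kcal/mol. The blind guess of 14.0 kcal/mol for the barrier lies 0.5 kcal/mol under the calculated value. A single initial conformer underlies the barrier.

Next comes the transition state itself. The charges and the Wiberg bond orders were computed with GFN2-xTB. What has happened to the charge? The substrate has given up charge at the saddle point, and the fluorobenzyl bromide has taken up charge at the transition state. And what do the bonds look like? The computed structure shows a bond order of 0.27 for O2-C4 at the transition state, a bond order of 0.49 for C4-Br1 and a bond order of 1.43 for C6-O2.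

Now the lengths, beginning with the bond that breaks. Here you have C4-Br1 at 1.96 Å at the reactant end of the path, then C4-Br1 measuring 2.49 Å in the transition state. The guess of 2.38 Å for C4-Br1 is 0.11 Å shorter than the calculated value.

And the bond that forms? Compare O2-C4 measuring 1.47 Å at the product end of the path with O2-C4 measuring 2.09 Å at the saddle point. The guess of 2.02 Å for O2-C4 is 0.07 Å shorter than the calculated value. The potential stands in for ωB97M-V with def2-TZVPD.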